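A: Start with the drawing, `CC(=O)O/[CH:2]=[CH:7]/[O:3][CH2:5]/[CH:1]=[CH:8]\C`. C2 carries the acetoxy group, C8 carries a methyl group on a cis double bond, and O3 links C7 to the methylene C5.

B: Which bonds have to change to reach `CC(=O)O[C@H:2]([C@@H:8](C)[CH:1]=[CH2:5])[CH:7]=[O:3]`?

A: C2-C8 forms and O3-C5 breaks. C7-O3 rises to a double bond, the aldehyde. C5-C1 rises to a double bond, the terminal vinyl group. C2-C7 drops to a single bond, and C1-C8 drops to a single bond. The reacting atoms close a ring of six at the transition state, and its shape is a boat.

B: What would one say about the height before any number?

A: The forecaster reasoned that the boat should cost several units beyond a chair arrangement of the same atoms. It thought that the acetoxy oxygen on the vinyl end would donate somewhat and take a little off. The cis methyl group was expected to add a small penalty at the new bond.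

B: And the energy of the reaction?

A: The forecaster argued that making the carbonyl group should outweigh everything else. It expected the exchange of an internal alkene for a terminal one to cost a little.

B: Then fix the convention.

A: Gladly: unless something else is named, an energy here is an electronic energy at ωB97M-V/def2-TZVP on geometries from B3LYP-D3(BJ)/def2-SVP in the gas phase, and a barrier is counted from the reactant at its lowest located minimum. For this boat the calculation finds a barrier in electronic energy above the reactant at its lowest located minimum at ωB97M-V/def2-TZVP//B3LYP-D3(BJ)/def2-SVP in the gas phase that comes to 34.3 kcal/mol.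

B: Against the blind figure?

A: The blind forecast of 33.0 kcal/mol for the barrier in electronic energy above the reactant at its lowest located minimum at ωB97M-V/def2-TZVP//B3LYP-D3(BJ)/def2-SVP in the gas phase lies 1.3 kcal/mol under the calculated value and counts as a hit.

B: Is there another starting point for the count?

A: Yes, the path's own end, which gives a barrier in electronic energy above the minimum at the reactant end of the path at ωB97M-V/def2-TZVP//B3LYP-D3(BJ)/def2-SVP in the gas phase that comes to 32.1 kcal/mol.

B: Same geometries, other levels?

A: Side by side, the barrier in electronic energy above the reactant at its lowest located minimum in the gas phase, always with the saddle point and the minima on both sides as optimised at B3LYP-D3(BJ)/def2-SVP, comes to 27.1 kcal/mol at B3LYP-D3(BJ)/def2-SVP, 25.8 kcal/mol at B3LYP-D3(BJ)/6-31G(d), 32.6 kcal/mol at ωB97X-D/6-311+G(d,p), 34.1 kcal/mol at ωB97X-D/def2-TZVP and 34.3 kcal/mol at ωB97M-V/def2-TZVP.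

B: How do the shifts against the geometry's own level look?

A: With the Pople basis, in electronic energy in the gas phase, the change from B3LYP-D3(BJ)/def2-SVP to B3LYP-D3(BJ)/6-31G(d)//B3LYP-D3(BJ)/def2-SVP lowers the barrier, counted from the reactant at its lowest located minimum, by 1.2 kcal/mol. With another functional, in electronic energy in the gas phase, the change from B3LYP-D3(BJ)/def2-SVP to ωB97X-D/6-311+G(d,p)//B3LYP-D3(BJ)/def2-SVP raises the barrier, counted from the reactant at its lowest located minimum, by 5.6 kcal/mol. Finally, in electronic energy in the gas phase, the change from B3LYP-D3(BJ)/def2-SVP to ωB97X-D/def2-TZVP//B3LYP-D3(BJ)/def2-SVP raises the barrier, counted from the reactant at its lowest located minimum, by 7.0 kcal/mol.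

B: Does a continuum do anything?

A: For the polar medium, going from the gas phase to the SMD (solvation model based on density) continuum model of acetonitrile at B3LYP-D3(BJ)/def2-SVP, in electronic energy, moves the barrier, counted from the reactant at its lowest located minimum, by 0.2 kcal/mol, which counts as about the same. For the other, going from the gas phase to the SMD (solvation model based on density) continuum model of toluene at B3LYP-D3(BJ)/def2-SVP, in electronic energy, moves the barrier, counted from the reactant at its lowest located minimum, by 0.0 kcal/mol, which counts as about the same.

B: That leaves the two sides of the equation.

A: The product side comes with a reaction energy of -20.7 kcal/mol in electronic energy between the separate, relaxed molecules of the two sides at ωB97M-V/def2-TZVP//B3LYP-D3(BJ)/def2-SVP in the gas phase. On that quantity, the blind forecast of -18.0 kcal/mol for the reaction energy in electronic energy between the separate, relaxed molecules of the two sides at ωB97M-V/def2-TZVP//B3LYP-D3(BJ)/def2-SVP in the gas phase lies 2.7 kcal/mol over the calculated value.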